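Note to self, reading the drawing: the reaction is `N#CC[N:8]=[N+:7]=[N-:3].C[Si](C)(C)OC[C:9]#[CH:1]>>C[Si](C)(C)OC[c:9]1[n:3][n:7][n:8](CC#N)[cH:1]1`. On the azide, N3 is the terminal nitrogen, N7 sits in the middle, and N8 carries a methylene with the cyano group on it. On the alkyne, C1 is the terminal carbon with its hydrogen, and C9 carries a methylene joined through oxygen to the trimethylsilyl group.

As drawn, from left to right, this step is a 1,3-dipolar cycloaddition of an azide to an alkyne. Two new bonds are drawn: N8-C1 and N3-C9. The product is drawn with a five-membered ring.

The forecaster reasoned that the cyano group would withdraw electron density and lower the azide orbitals somewhat. The substituent on the alkyne should do little electronically. The forecaster judged that neither partner was strongly activated, and it expected only a moderate orbital match. The forecaster concluded that the barrier above the separated molecules would get little help from either partner. For the overall energy, the forecaster reasoned that two pi bonds would be traded for two new sigma bonds and the new ring. It thought the alkyne a high-energy starting point, and it expected a negative reaction energy.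

So how high is the saddle point? What follows is electronic energy at ωB97M-V/def2-TZVP on geometries from B3LYP-D3(BJ)/def2-SVP in the gas phase, with each barrier counted from the separated molecules, wherever nothing else is named. On that count the calculation arrives at a barrier that comes to 17.8 kcal/mol in electronic energy above the separated molecules at ωB97M-V/def2-TZVP//B3LYP-D3(BJ)/def2-SVP in the gas phase. As to the height, the blind forecast of 24.0 kcal/mol for the barrier in electronic energy above the separated molecules at ωB97M-V/def2-TZVP//B3LYP-D3(BJ)/def2-SVP in the gas phase lies 6.2 kcal/mol over the calculated value.

The count can also start from the complex of the two partners, the minimum at the reactant end of the path. From there the calculation has a barrier that comes to 21.9 kcal/mol in electronic energy above the complex of the two partners at ωB97M-V/def2-TZVP//B3LYP-D3(BJ)/def2-SVP in the gas phase.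

The level behind the geometries has its own gap between the two zeros. Counted from the complex of the two partners the barrier in electronic energy at B3LYP-D3(BJ)/def2-SVP in the gas phase is 6.2 kcal/mol higher than counted from the separated molecules. One caution: in a basis of this size each partner borrows the other's basis functions once the two are close, which lowers the complex and the transition state by a few kcal/mol against the separated molecules (basis-set superposition).

Now keep the geometries and swap the level. With the saddle point and the minima on both sides kept as optimised at B3LYP-D3(BJ)/def2-SVP, the barrier in electronic energy above the separated molecules in the gas phase comes to 11.9 kcal/mol at B3LYP-D3(BJ)/def2-SVP, 16.3 kcal/mol at M06-2X/6-31G(d), 17.6 kcal/mol at ωB97X-D/6-311+G(d,p) and 17.8 kcal/mol at ωB97M-V/def2-TZVP. Measured as a shift, in electronic energy in the gas phase, the change from B3LYP-D3(BJ)/def2-SVP to M06-2X/6-31G(d)//B3LYP-D3(BJ)/def2-SVP raises the barrier, counted from the separated molecules, by 4.4 kcal/mol. One more shift belongs here: in electronic energy in the gas phase, the change from B3LYP-D3(BJ)/def2-SVP to ωB97X-D/6-311+G(d,p)//B3LYP-D3(BJ)/def2-SVP raises the barrier, counted from the separated molecules, by 5.7 kcal/mol.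

Last, where the step leads. The path has a -72.1 kcal/mol reaction energy in electronic energy between the minima at the two ends of the path at ωB97M-V/def2-TZVP//B3LYP-D3(BJ)/def2-SVP in the gas phase. The geometry's own level gives a -71.4 kcal/mol reaction energy in electronic energy between the minima at the two ends of the path at B3LYP-D3(BJ)/def2-SVP in the gas phase. The two sides show a -76.2 kcal/mol reaction energy in electronic energy between the separate, relaxed molecules of the two sides at ωB97M-V/def2-TZVP//B3LYP-D3(BJ)/def2-SVP in the gas phase. The blind forecast of -62.0 kcal/mol for the reaction energy in electronic energy between the separate, relaxed molecules of the two sides at ωB97M-V/def2-TZVP//B3LYP-D3(BJ)/def2-SVP in the gas phase lies 14.2 kcal/mol over the calculated value.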